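As a chemist I read a scheme from left to right, and the forecaster had little more than that to go on: it could see the structures and the bonds that change, and it could see no number from the calculation. Here is what it had on the page: `Fc1ccccc1[CH2:5][OH:4].C[C:3](CF)=[O:2]>>Fc1ccccc1[CH:5]=[O:4].C[C@@H:3](CF)[OH:2]`. As drawn, from left to right, this step is an uncatalysed transfer of two hydrogens from an alcohol to a carbonyl group. Partner A is `[OH:4][CH2:5]c1ccccc1F`, which bears H5, O4, C5 and H4, and partner B is `C[C:3](=[O:2])CF`, which bears O2 and C3.

In partner A, C5 carries H5, a benzene ring with a fluorine on the neighbouring ring carbon, and the hydroxyl group made of O4 and H4. In partner B, C3 carries a methyl group and a fluoromethyl group and is double-bonded to O2. Nothing else takes part as drawn: no metal and no acid. H5-C5 and O4-H4 break, while H5-C3 and H4-O2 form. C5-O4 rises to a double bond and C3-O2 drops to a single bond. On the right of the scheme stand an aldehyde and a secondary alcohol.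

The forecaster reasoned that the step would demand heavy distortion because no metal or acid was there to polarise the carbonyl group. It reasoned that both hydrogens would have to be partly detached at once, and that H5 would have to cross the gap from carbon to carbon. The forecaster judged that this demand would set the height of the barrier. The forecaster reasoned that the ring on the new aldehyde and the fluoromethyl group on the ketone should roughly cancel the cost of making an aldehyde from a ketone. It concluded that the step should come out close to even, and that the transition state should lie near the middle of the path. The forecaster expected H5-C5 to be stretched past a normal carbon-hydrogen length at the transition state. It expected H4-O2 to be the shorter of the two, since a proton moving between oxygens should be the softer motion.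

Now the optimised structures, one bond at a time. For H5 leaving C5, the calculation has H5-C5 at 1.11 Å at the reactant end of the path and H5-C5 at 1.34 Å at the transition state. The forecast of 1.40 Å for H5-C5 turned out 0.06 Å too long, which counts as a hit. The new bond from H4 to O2 comes with H4-O2 at 0.98 Å at the product end of the path and H4-O2 at 1.20 Å at the transition state. The forecast of 1.20 Å for H4-O2 turned out exactly right, which counts as a hit. The other two bonds have H5-C3 at 1.34 Å and O4-H4 at 1.19 Å.

How far have the bonds come at that point? By bond order is meant the Wiberg bond order in the IAO basis, by charge the IAO charge, at B3LYP-D3(BJ)/def2-SVP. The bond order of H5-C3 at the transition state, 0.44, and that of H4-O2, 0.43, are about the same, and the bond order of H5-C5 at the transition state, 0.46, and that of O4-H4, 0.45, are about the same. The two carbon-oxygen bonds stand at a bond order of 1.29 for C5-O4 at the transition state and a bond order of 1.29 for C3-O2. On average the four forming and breaking bonds stand at 50% of their change in bond order, and H5-C3, H4-O2, H5-C5 and O4-H4 are about equally far along at the transition state. The path runs in one stage, and along the path H4-O2 and H5-C3 change together. The blind forecast that the transition state would be central holds: the saddle point is central.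

Then I read the charges. Between the two molecules, partner A has given up 0.21 e of charge at the transition state, and partner B has taken up 0.21 e of charge at the transition state. The carbon that loses H5, C5, has a charge of -0.03 e on C5 at the reactant end of the path and a charge of 0.13 e on C5 at the transition state. The carbon that receives it, C3, has a charge of 0.39 e on C3 at the reactant end of the path and a charge of 0.26 e on C3 at the transition state. For the orbitals, the gap from the HOMO of partner A to the LUMO of partner B at B3LYP-D3(BJ)/def2-SVP, 6.0 eV, is smaller than the gap from the HOMO of partner B to the LUMO of partner A at B3LYP-D3(BJ)/def2-SVP, 6.6 eV.

Now the energies. Energies are given in electronic energy with zero-point energy at ωB97M-V/def2-TZVP//B3LYP-D3(BJ)/def2-SVP in the gas phase and a barrier is counted from the separated molecules, unless something else is named. Getting both molecules into shape has its price: the electronic distortion energy of partner A at B3LYP-D3(BJ)/def2-SVP in the gas phase, 45.1 kcal/mol, is larger than that of partner B, 16.3 kcal/mol. Against that price stands an electronic interaction energy of -44.5 kcal/mol between the two distorted partners at the transition state at B3LYP-D3(BJ)/def2-SVP in the gas phase. The calculation's opening figure for the climb is a 17.0 kcal/mol barrier in electronic energy above the separated molecules at B3LYP-D3(BJ)/def2-SVP in the gas phase. Next comes a 24.1 kcal/mol barrier in electronic energy with zero-point energy above the separated molecules at ωB97M-V/def2-TZVP//B3LYP-D3(BJ)/def2-SVP in the gas phase. The blind forecast of 39.0 kcal/mol for the barrier in electronic energy with zero-point energy above the separated molecules at ωB97M-V/def2-TZVP//B3LYP-D3(BJ)/def2-SVP in the gas phase turned out 14.9 kcal/mol too high.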